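`[BH3-:7][NH3+:4].COC[C:3](c1ccncc1)=[O:5]>>[BH2:7][NH2:4].COC[C@@H:3](c1ccncc1)[OH:5]`

`[BH3-:7][NH3+:4].COC[C:3](c1ccco1)=[O:5]>>[BH2:7][NH2:4].COC[C@H:3](c1ccco1)[OH:5]`

One class holds both reactions shown: taken from left to right as drawn, either one is a transfer of two hydrogens from an amine borane to a carbonyl group.

Same in the 4-pyridyl member and the 2-furyl member: the left-hand side pairs the amine borane, drawn with formal charges on B7 and N4, with a ketone whose carbonyl is the C3-O5 double bond, and C3 also carries a methoxymethyl arm. The right-hand side pairs a boron-nitrogen molecule, with B7 and N4 uncharged and two hydrogens on each, with a secondary alcohol. H7-C3 and H4-O5 stand on the right-hand side and have no counterpart on the left. B7-H7 and H4-N4 are gone, and C3-O5 drops to a single bond.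

The one changed group is the ring on C3. In the 4-pyridyl member it is a six-membered ring with one nitrogen, bonded to C3 through the ring carbon opposite that nitrogen, which stands four bonds from C3. In the 2-furyl member it is a five-membered ring with one oxygen, bonded to C3 through the ring carbon next to that oxygen, which stands two bonds from C3. On both sides of each reaction the group sits directly on C3, an atom whose bonds change.

Reaction energies are ranked with their signs, the more negative being the lower, and not ranked at 1.0 kcal/mol or less apart; only the kind of energy changes; level and medium stay B3LYP-D3(BJ)/def2-SVP and the gas phase; the four numbers rest on the structures optimised at B3LYP-D3(BJ)/def2-SVP, on which the harmonic frequencies are computed at the same level; both reaction energies are defined alike: the difference between the separate, relaxed molecules of the two sides, with the left-hand side subtracted; free energy is meant at 298.15 K, with each molecule as an ideal gas at 1 atm.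

The 4-pyridyl member's reaction energy in electronic energy amounts to -21.5 kcal/mol, the 2-furyl member's to -18.5 kcal/mol; the two differ by 3.0 kcal/mol, with the 4-pyridyl member the lower.

In free energy the reaction energy of the 4-pyridyl member is -20.1 kcal/mol and that of the 2-furyl member -17.8 kcal/mol: a difference of 2.3 kcal/mol, and the 4-pyridyl member lies lower.

On paper, the 2-furyl member's reaction forwards and the 4-pyridyl member's backwards add up to an exchange, whose energy is the 2-furyl member's reaction energy less the 4-pyridyl member's.

The step from electronic energy to free energy changes the reaction energy of the 4-pyridyl member by +1.4 kcal/mol and that of the 2-furyl member by +0.7 kcal/mol; the difference reads +3.0 kcal/mol in electronic energy and +2.3 kcal/mol in free energy and so changes by 0.7 kcal/mol.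

In this class, where 271 pairs of 249 reactions are counted, 0.4 kcal/mol is the median size of a difference's change, 2.0 kcal/mol that of a reaction energy's shift; in eight pairs out of ten the change is 0.8 kcal/mol or less; 198 pairs can be ranked in electronic energy, and in free energy the ranking is unchanged in 184, reversed in none and lost, as too close, in 14; that count includes this pair.

If the pair is a new one of this class, the difference in electronic energy is kept as the estimate in free energy, with 0.8 kcal/mol either way covering eight cases out of ten; the lower member stays the lower in 184 of 198 pairs that can be ranked; the 0.4 kcal/mol of a difference compares with 2.0 kcal/mol for a reaction energy on its own: at least double; the 0.8 kcal/mol reflects how the differences scatter, not how accurate the harmonic treatment is.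

The rule, applied to this pair, misses by 0.7 kcal/mol, within the 0.8 kcal/mol allowed; the 4-pyridyl member stays the lower member, in electronic energy and in free energy.

How often such an estimate holds was counted on some computed cases of the class; for further cases it may hold less often.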